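The step drawn as `Br[C:2]([CH:9]=[CH2:1])=[CH2:7].C/[N:8]=[CH:3]/c1ccoc1>>C[N:8]1[CH2:1][CH:9]=[C:2](Br)[CH2:7][C@@H:3]1c1ccoc1` brings two molecules together. In `[CH2:1]=[CH:9][C:2](=[CH2:7])Br` a bromine atom sits on C2, one of the two inner carbons of the chain C7-C2-C9-C1. The other inner carbon, C9, carries one hydrogen and stands next to the bromine-bearing carbon, and the two ends of the chain, C7 and C1, are unsubstituted methylene carbons. In `C/[N:8]=[CH:3]/c1ccoc1` the nitrogen N8 carries a methyl group, and C3, at the other end of the double bond to N8, carries a hydrogen and a furan ring. The product `C[N:8]1[CH2:1][CH:9]=[C:2](Br)[CH2:7][C@@H:3]1c1ccoc1` has a ring of six atoms made up of N8, C1, C9, C2, C7 and C3, with the bromine atom still on C2 and the furan ring on C3. Two bonds form: C7-C3 closes one side of this ring and C1-N8 closes the other. C3-N8 drops to a single bond, as do C7-C2 and C9-C1, and C2-C9 rises to a double bond.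

The step drawn here, read from left to right, is a hetero-Diels-Alder reaction of a diene with a heterodienophile.

The saddle point is exo, and its reacting atoms form a ring of six atoms. This saddle point and the minima on both sides were optimised at B3LYP-D3(BJ)/def2-SVP, and every other level named here is a single point on those structures. How high does the saddle point stand above the separated molecules at each level? What reaction energy does each level give?

Energies are given in electronic energy at B3LYP-D3(BJ)/def2-SVP in the gas phase and a barrier is counted from the separated molecules, unless something else is named. For the structures as optimised, the calculation gives a barrier that comes to 13.9 kcal/mol above the separated molecules, in electronic energy at B3LYP-D3(BJ)/def2-SVP in the gas phase. A single point on the same structures yields a barrier that comes to 24.2 kcal/mol above the separated molecules, in electronic energy at B3LYP/6-31G(d)//B3LYP-D3(BJ)/def2-SVP in the gas phase. Another single point brings a barrier that comes to 15.0 kcal/mol above the separated molecules, in electronic energy at PBE0-D3(BJ)/def2-TZVP//B3LYP-D3(BJ)/def2-SVP in the gas phase. The remaining level returns a barrier that comes to 20.6 kcal/mol above the separated molecules, in electronic energy at ωB97M-V/def2-TZVP//B3LYP-D3(BJ)/def2-SVP in the gas phase.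

Now the two ends of the step, in the same order of levels. The optimised structures have a -31.9 kcal/mol reaction energy between the separate, relaxed molecules of the two sides, in electronic energy at B3LYP-D3(BJ)/def2-SVP in the gas phase. The next entry is a -22.3 kcal/mol reaction energy between the separate, relaxed molecules of the two sides, in electronic energy at B3LYP/6-31G(d)//B3LYP-D3(BJ)/def2-SVP in the gas phase. After it stands a -35.8 kcal/mol reaction energy between the separate, relaxed molecules of the two sides, in electronic energy at PBE0-D3(BJ)/def2-TZVP//B3LYP-D3(BJ)/def2-SVP in the gas phase. The series closes with a -33.5 kcal/mol reaction energy between the separate, relaxed molecules of the two sides, in electronic energy at ωB97M-V/def2-TZVP//B3LYP-D3(BJ)/def2-SVP in the gas phase.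

How far does each barrier lie from the one at the level of the geometry? With B3LYP-D3(BJ)/def2-SVP as the reference, B3LYP/6-31G(d)//B3LYP-D3(BJ)/def2-SVP gives a barrier, counted from the separated molecules, that is 10.3 kcal/mol higher, in electronic energy in the gas phase. For the second single point, with B3LYP-D3(BJ)/def2-SVP as the reference, PBE0-D3(BJ)/def2-TZVP//B3LYP-D3(BJ)/def2-SVP gives a barrier, counted from the separated molecules, that is 1.1 kcal/mol higher, in electronic energy in the gas phase. For the third, with B3LYP-D3(BJ)/def2-SVP as the reference, ωB97M-V/def2-TZVP//B3LYP-D3(BJ)/def2-SVP gives a barrier, counted from the separated molecules, that is 6.7 kcal/mol higher, in electronic energy in the gas phase.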